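You asked: when this dipole meets this alkyne, which carbon of the triple bond ends up on which end of the dipole, and what barrier does each way round have?

Let us begin with the molecules as drawn. The dipole is `COC(=O)[N-:4][N+:5](C)=[CH2:7]`. N4 carries the ester group and is drawn negative, N5 carries a methyl group and is drawn positive, and C7 is a bare methylene end joined to N5 by a double bond. The alkyne is `c1coc([C:3]#[CH:6])c1`. C6 is the terminal carbon and holds a hydrogen, and C3 is the substituted carbon, bonded directly to a furan ring.

The dipole has two ends that can bond, C7 and N4, and the alkyne has two carbons. There are two ways to pair them. Either way the product holds a new five-membered ring. On the substituted carbon at nitrogen path, `COC(=O)[N-:4][N+:5](C)=[CH2:7].c1coc([C:3]#[CH:6])c1>>COC(=O)[N:4]1[N:5](C)[CH2:7][CH:6]=[C:3]1c1ccco1`, the bonds C7-C6 and N4-C3 form. On the substituted carbon at carbon path, `COC(=O)[N-:4][N+:5](C)=[CH2:7].c1coc([C:3]#[CH:6])c1>>COC(=O)[N:4]1[N:5](C)[CH2:7][C:3](c2ccco2)=[CH:6]1`, the bonds C7-C3 and N4-C6 form. On each path C7-N5 drops to a single bond and C3-C6 drops from a triple to a double bond.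

What would one expect from the drawings alone? The forecaster reasoned that the ester group would draw density away from N4. It mistakenly reasoned that C7 would then be the nucleophilic end of the dipole; in an azomethine imine such as this one, that end is the terminal nitrogen, N4. The forecaster thought that the furan ring would polarise the triple bond and that C6 would be the carbon most willing to accept a new bond. It argued that a carbon-carbon bond running ahead would leave positive character at C3 and that the furan ring would stabilise it. The forecaster expected that the substituted carbon at nitrogen path would have the lower barrier, and it guessed a size for the gap.

Unless something else is named, an energy here is an electronic energy at ωB97M-V/def2-TZVP on geometries from B3LYP-D3(BJ)/def2-SVP in the gas phase and a barrier is counted from the separated molecules. The blind forecast that the substituted carbon at nitrogen path would have the lower barrier does not hold: the barrier in electronic energy above the separated molecules at ωB97M-V/def2-TZVP//B3LYP-D3(BJ)/def2-SVP in the gas phase on the substituted carbon at carbon path, 3.8 kcal/mol, is lower than that on the substituted carbon at nitrogen path, 6.0 kcal/mol. On the size of the gap, the blind forecast of 2.5 kcal/mol for the gap by which the substituted carbon at nitrogen path would lie below the other, both barriers taken in electronic energy above the separated molecules at ωB97M-V/def2-TZVP//B3LYP-D3(BJ)/def2-SVP in the gas phase, came out 4.7 kcal/mol too large.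

In the calculation, the barrier in electronic energy above the separated molecules at ωB97M-V/def2-TZVP//B3LYP-D3(BJ)/def2-SVP in the gas phase of the substituted carbon at nitrogen path lies 2.2 kcal/mol above that of the substituted carbon at carbon path. The substituted carbon at carbon path is favoured over the substituted carbon at nitrogen path, of the paths computed.

Now to the two transition states. By bond order is meant the Wiberg bond order in the IAO basis, by charge the IAO charge, at B3LYP-D3(BJ)/def2-SVP. Take the pairing with C7-C6 and N4-C3 as its new bonds. C7-C6 stands at 32% of its change in bond order at the transition state of the substituted carbon at nitrogen path, and N4-C3 stands at 14% of its change in bond order. C7-C6 is further along than N4-C3 at the transition state of the substituted carbon at nitrogen path.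

Now the other pairing, with C7-C3 and N4-C6 as its new bonds. C7-C3 stands at 23% of its change in bond order at the transition state of the substituted carbon at carbon path, and N4-C6 stands at 24% of its change in bond order. N4-C6 and C7-C3 are about equally far along at the transition state of the substituted carbon at carbon path. Seen against the whole path, the transition state is early in both paths.

The charges on the dipole ends come next. Starting from the nitrogen end, the charge on N4 at the transition state of the substituted carbon at nitrogen path, -0.34 e, is more negative than that at the transition state of the substituted carbon at carbon path, -0.30 e. At the methylene end, the charge on C7 at the transition state of the substituted carbon at carbon path, -0.15 e, and that at the transition state of the substituted carbon at nitrogen path, -0.15 e, are about the same. On the alkyne carbons, the substituted carbon at nitrogen path shows -0.23 e on C6 at the transition state of the substituted carbon at nitrogen path and -0.01 e on C3. The substituted carbon at carbon path shows -0.13 e on C3 at the transition state of the substituted carbon at carbon path and -0.15 e on C6.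

Now the products. The reaction energy in electronic energy between the separate, relaxed molecules of the two sides at ωB97M-V/def2-TZVP//B3LYP-D3(BJ)/def2-SVP in the gas phase on the substituted carbon at carbon path, -70.3 kcal/mol, is lower than that on the substituted carbon at nitrogen path, -66.3 kcal/mol.

One last pair of barrier values remains to be read. Next comes a barrier on the substituted carbon at nitrogen path of -0.2 kcal/mol in electronic energy above the separated molecules at B3LYP-D3(BJ)/def2-SVP in the gas phase. Beside it stands a barrier on the substituted carbon at carbon path of -1.2 kcal/mol in electronic energy above the separated molecules at B3LYP-D3(BJ)/def2-SVP in the gas phase.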